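Start with what the forecaster could see, and what not. It had the drawn structures, the list of bonds that change, the method and the medium. It had no energy, no length and no bond order from the calculation. You are in the same position for a moment, so look at the reactant `CC(O)/N=[C:7](\[OH:4])[CH3:8]`.

What must happen? C7 carries three things: a double bond to nitrogen, the hydroxyl oxygen O4 with its hydrogen H4, and the methyl carbon C8. The products are `CC(O)N=[C:7]=[O:4]` and methane. The hydrogen leaves the oxygen, so O4-H4 breaks. It lands on the methyl carbon, so C8-H4 forms. The methyl group leaves its neighbour, so C8-C7 breaks. The reacting atoms C7, O4, H4 and C8 form a ring of four atoms at the transition state.

How did the forecast run from there? The forecaster reasoned that a hydrogen passed around so tight a ring would have no straight line to travel along. It reasoned that two strong bonds would be given up in one act, and that the carbon-hydrogen bond and the extra carbon-oxygen bonding gained in return would pay back too slowly to help at the top. The forecaster thought that the nitrogen and the distant hydroxyl group would lend no support. A very costly climb was therefore expected. For the hydrogen, the forecaster pictured a position roughly midway, and it expected the hydrogen to stay somewhat closer to the oxygen that it is leaving. The forecaster argued that the bond to oxygen should be the short and stiff one of the two. The bonding changes were thought to be balanced between the two ends of the path, and the forecaster concluded that the saddle point would be central.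

Now the calculation, beginning with the geometry. Where is the hydrogen at the top? On the carbon side, the optimised structure has C8-H4 measuring 1.33 Å at the transition state. The forecast of 1.45 Å for C8-H4 was 0.12 Å too long, which counts as a hit. On the oxygen side, you start from O4-H4 measuring 0.97 Å at the reactant end of the path and arrive at O4-H4 measuring 1.34 Å at the transition state. For this second distance, the forecast of 1.25 Å for O4-H4 was 0.09 Å too short, which counts as a hit. The methyl group's old link goes from C8-C7 measuring 1.50 Å at the reactant end of the path to C8-C7 measuring 1.88 Å at the transition state. What moves as the molecule crosses the top? The saddle point has a single imaginary frequency of 1912i cm-1, and of the stretching of the three forming and breaking bonds in the imaginary mode, C8-H4 makes up 56%.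

How far have the bonds come? One convention is needed here: by bond order is meant the Wiberg bond order in the IAO basis, by charge the IAO charge, at B3LYP-D3(BJ)/def2-SVP. Bond by bond, O4-H4 has made 70% of its change in bond order at the transition state, and C8-H4 has made 36% of its change in bond order. For the carbon-carbon link, C8-C7 has made 51% of its change in bond order. Over the whole set, the three forming and breaking bonds have made 52% of their change in bond order on average. As to where the saddle point lies on the path, the blind forecast that the transition state would be central holds: the saddle point is central.

That leaves the height of the climb. A word on bookkeeping comes with it: barriers are counted from the minimum at the reactant end of the path; unless something else is named they are given in electronic energy, in the gas phase, at ωB97M-V/def2-TZVP//B3LYP-D3(BJ)/def2-SVP. Between its two ends the step has a reaction energy of -3.2 kcal/mol in electronic energy between the minima at the two ends of the path at ωB97M-V/def2-TZVP//B3LYP-D3(BJ)/def2-SVP in the gas phase. How high is the top? The calculation finds a barrier in electronic energy above the minimum at the reactant end of the path at ωB97M-V/def2-TZVP//B3LYP-D3(BJ)/def2-SVP in the gas phase that comes to 79.5 kcal/mol. The blind forecast of 75.0 kcal/mol for the barrier in electronic energy above the minimum at the reactant end of the path at ωB97M-V/def2-TZVP//B3LYP-D3(BJ)/def2-SVP in the gas phase was 4.5 kcal/mol too low.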